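`Br[C:4]#[N+:8][O-:3].[CH2:9]=[O:6]>>Br[C:4]1=[N:8][O:3][CH2:9][O:6]1`

`Br[C:4]#[N+:8][O-:3].FC(F)(F)[CH:9]=[O:6]>>FC(F)(F)[C@H:9]1[O:3][N:8]=[C:4](Br)[O:6]1`

Each of the two reactions drawn here, read from left to right, is a 1,3-dipolar cycloaddition of a nitrile oxide to a carbonyl group.

One molecule is common to the hydrogen member and the trifluoromethyl member: bromonitrile oxide, in which C4 carries a bromine atom and a triple bond to N8, and N8 carries O3. N8 bears a formal positive charge and O3 a formal negative charge. The second molecule is a carbonyl compound with a double bond between C9 and O6: formaldehyde in the hydrogen member, trifluoroacetaldehyde in the trifluoromethyl member. The bond changes are the same in both reactions. Two bonds form, C4-O6 and O3-C9, joining C4 and O3, the two ends of the nitrile oxide, to the two atoms of the carbonyl group. No bond breaks outright: C4-N8 drops to a double bond, and O6-C9 drops to a single bond. The one group that differs stands on C9, an atom that gains a bond to O3. In the hydrogen member, C9 carries two hydrogen atoms; in the trifluoromethyl member, a trifluoromethyl group replaces one of them. Each product is a neutral five-membered ring running C4, N8, O3, C9, O6 and back to C4, with bromine still on C4.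

One set of geometries, from B3LYP-D3(BJ)/def2-SVP, serves both kinds of energy, and the harmonic frequencies come from there too; all barriers here come from one level, B3LYP-D3(BJ)/def2-SVP, in the gas phase; the two barriers have one kind of zero: the separated molecules; at 1.0 kcal/mol or less a gap counts as too close to call; the free energies are for 298.15 K, each molecule taken as an ideal gas at 1 atm; the free energy, unlike the electronic energy, counts that two separate molecules give up free motion to reach one saddle point.

In electronic energy one finds a barrier of 8.0 kcal/mol for the hydrogen member and of 4.6 kcal/mol for the trifluoromethyl member, a gap of 3.4 kcal/mol with the trifluoromethyl member as the lower.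

The barriers in free energy are 20.2 kcal/mol for the hydrogen member and 18.2 kcal/mol for the trifluoromethyl member; the trifluoromethyl member's is the lower by 2.0 kcal/mol.

The hydrogen member's barrier moves by +12.2 kcal/mol from electronic energy to free energy, the trifluoromethyl member's by +13.6 kcal/mol; the gap between the two, counted as the trifluoromethyl member's barrier less the hydrogen member's, changes from -3.4 kcal/mol to -2.0 kcal/mol, by 1.4 kcal/mol.

Among 38 counted pairs that 39 reactions of the class form, a gap moves by 0.6 kcal/mol in the median where a barrier moves by 13.4 kcal/mol (sizes alone), and by 1.4 kcal/mol or less in eight pairs of ten; the order that is called in electronic energy, in 33 pairs, stands in free energy in 28, is turned round in none and is too close to call in 5; this pair is among those counted.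

If a further pair of this class is in question, the gap in free energy is usually found within 1.4 kcal/mol of the gap in electronic energy; a single barrier is another matter: its median move, 13.4 kcal/mol, is at least twice the gap's, 0.6 kcal/mol; what is counted is how the change of the kind of energy carries through a pair, not the error of the harmonic treatment.

With 1.4 kcal/mol, the move of this pair's gap lies within the 1.4 kcal/mol that eight of ten keep; the trifluoromethyl member has the lower barrier in electronic energy and in free energy alike: the order holds.

How often such an estimate holds was counted on some computed cases of the class; for further cases it may hold less often.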